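Student: A paper quotes one barrier for this cycloaddition; how far does that number depend on the level it was taken at?

Tutor: Let us start with the structures. The first partner is `Clc1ccc([CH:7]=[N+:2]=[N-:4])cc1`. Its carbon C7 carries one hydrogen and a para-chlorophenyl ring, and it is drawn with a double bond to N2, which bears a formal positive charge. N2 is in turn double-bonded to the terminal N4, which bears the formal negative charge. The second partner is `CS[CH:9]=[CH2:3]`. Here C9 holds a methylthio group and one hydrogen, while C3 is an unsubstituted methylene end.

Now read the product, `CS[C@H:9]1[C@H:7](c2ccc(Cl)cc2)[N:2]=[N:4][CH2:3]1`. C7-C9 forms and N4-C3 forms, so two new bonds close a ring. C7-N2 drops to a single bond, and C9-C3 drops to a single bond as well. The carbon with the aryl group and the carbon with the sulfur group end up as neighbours. At the saddle point the reacting atoms form a ring of five atoms.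

The saddle point and the minima on both sides were optimised at B3LYP-D3(BJ)/def2-SVP in the gas phase. Every other level is a single point on those geometries. That leaves the open questions. How high is the barrier at the geometry's own level? What does each other level give, and which way is its shift?

A convention is needed before any energy: unless something else is named, an energy here is an electronic energy at B3LYP-D3(BJ)/def2-SVP in the gas phase, and a barrier is counted from the separated molecules.

For the geometry's own level, the calculation finds a 14.8 kcal/mol barrier in electronic energy above the separated molecules at B3LYP-D3(BJ)/def2-SVP in the gas phase. The ring closure comes with a -27.3 kcal/mol reaction energy in electronic energy between the separate, relaxed molecules of the two sides at B3LYP-D3(BJ)/def2-SVP in the gas phase.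

Next, the other functional with its Pople-type basis set. Here the saddle point has a 16.7 kcal/mol barrier in electronic energy above the separated molecules at M06-2X/6-31G(d)//B3LYP-D3(BJ)/def2-SVP in the gas phase. As for the shift, set against B3LYP-D3(BJ)/def2-SVP, M06-2X/6-31G(d)//B3LYP-D3(BJ)/def2-SVP raises the barrier, counted from the separated molecules, by 1.9 kcal/mol, both in electronic energy in the gas phase. The two sides are separated by a -37.4 kcal/mol reaction energy in electronic energy between the separate, relaxed molecules of the two sides at M06-2X/6-31G(d)//B3LYP-D3(BJ)/def2-SVP in the gas phase.

Then the triple-zeta basis set. The single points yield a 21.1 kcal/mol barrier in electronic energy above the separated molecules at M06-2X/def2-TZVP//B3LYP-D3(BJ)/def2-SVP in the gas phase, and beside it stands a -29.3 kcal/mol reaction energy in electronic energy between the separate, relaxed molecules of the two sides at M06-2X/def2-TZVP//B3LYP-D3(BJ)/def2-SVP in the gas phase. For your question, the number to keep is the shift: set against B3LYP-D3(BJ)/def2-SVP, M06-2X/def2-TZVP//B3LYP-D3(BJ)/def2-SVP raises the barrier, counted from the separated molecules, by 6.3 kcal/mol, both in electronic energy in the gas phase.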